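Notes to self, read the drawing first. The reaction as drawn: `C/[CH:4]=[CH:2]/[CH:8]=[CH:1]/C#N.O=[N+]([O-])[C:6]#[C:9]C(F)(F)F>>C[C@@H:4]1[CH:2]=[CH:8][C@H:1](C#N)[C:9](C(F)(F)F)=[C:6]1[N+](=O)[O-]`. In the chain, C1 carries the cyano group and C4 carries a methyl group. In the other partner, C6 carries the nitro group and C9 carries the trifluoromethyl group, with a triple bond between those two carbons.

As drawn, from left to right, this step is a Diels-Alder reaction with an alkyne as the dienophile.

Two bonds form, C4-C6 and C1-C9, so a six-membered ring closes. C2-C8 rises to a double bond, C4-C2 drops to a single bond, C8-C1 drops to a single bond, and C6-C9 is left as a double bond.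

The forecaster reasoned that the nitro and trifluoromethyl groups would make the alkyne an exceptionally strong acceptor. It reasoned that the cyano group would drain density from the chain and that the methyl group would offer only mild compensation. From that pairing one would expect a barrier somewhat above that of a well-matched pair, yet still accessible. The forecaster reasoned that trading the triple bond for two new single bonds would be strongly downhill. Relief from a nitro group sitting directly on an alkyne carbon was thought to add further driving force.

So how high is the climb? What follows is electronic energy at ωB97M-V/def2-TZVP on geometries from B3LYP-D3(BJ)/def2-SVP in the gas phase, with each barrier counted from the separated molecules, wherever nothing else is named. The calculation gives a 12.1 kcal/mol barrier above the separated molecules, in electronic energy at ωB97M-V/def2-TZVP//B3LYP-D3(BJ)/def2-SVP in the gas phase. The blind forecast of 22.0 kcal/mol for the barrier in electronic energy above the separated molecules at ωB97M-V/def2-TZVP//B3LYP-D3(BJ)/def2-SVP in the gas phase lies 9.9 kcal/mol over the calculated value.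

Next, the starting point of the count. Moving the zero to the minimum at the reactant end, the same saddle point carries a 15.0 kcal/mol barrier above the complex of the two partners, in electronic energy at ωB97M-V/def2-TZVP//B3LYP-D3(BJ)/def2-SVP in the gas phase. Counted from the complex of the two partners the barrier in electronic energy at B3LYP-D3(BJ)/def2-SVP in the gas phase is 5.6 kcal/mol higher than counted from the separated molecules. One caution: in a basis of this size each partner borrows the other's basis functions once the two are close, which lowers the complex and the transition state by a few kcal/mol against the separated molecules (basis-set superposition).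

Then the method, with the geometries kept fixed. Level after level on the same structures (the saddle point and the minima on both sides, from B3LYP-D3(BJ)/def2-SVP), the barrier in electronic energy above the separated molecules in the gas phase reads 6.0 kcal/mol at B3LYP-D3(BJ)/def2-SVP, 9.7 kcal/mol at B3LYP-D3(BJ)/def2-TZVP, 5.6 kcal/mol at PBE0-D3(BJ)/def2-SVP, 11.8 kcal/mol at ωB97X-D/6-311+G(d,p) and 12.1 kcal/mol at ωB97M-V/def2-TZVP. Taking the comparisons one at a time, in electronic energy in the gas phase, the change from B3LYP-D3(BJ)/def2-SVP to B3LYP-D3(BJ)/def2-TZVP//B3LYP-D3(BJ)/def2-SVP raises the barrier, counted from the separated molecules, by 3.7 kcal/mol. For the second one, in electronic energy in the gas phase, the change from B3LYP-D3(BJ)/def2-SVP to PBE0-D3(BJ)/def2-SVP//B3LYP-D3(BJ)/def2-SVP moves the barrier, counted from the separated molecules, by 0.4 kcal/mol: the two values count as about the same. For the third, in electronic energy in the gas phase, the change from B3LYP-D3(BJ)/def2-SVP to ωB97X-D/6-311+G(d,p)//B3LYP-D3(BJ)/def2-SVP raises the barrier, counted from the separated molecules, by 5.8 kcal/mol.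

Now where the step leads. The path shows a -68.4 kcal/mol reaction energy between the minima at the two ends of the path, in electronic energy at B3LYP-D3(BJ)/def2-SVP in the gas phase. The same path shows a -73.1 kcal/mol reaction energy between the minima at the two ends of the path, in electronic energy at ωB97M-V/def2-TZVP//B3LYP-D3(BJ)/def2-SVP in the gas phase. The two sides show a -76.0 kcal/mol reaction energy between the separate, relaxed molecules of the two sides, in electronic energy at ωB97M-V/def2-TZVP//B3LYP-D3(BJ)/def2-SVP in the gas phase. For the overall energy change, the blind forecast of -50.0 kcal/mol for the reaction energy in electronic energy between the separate, relaxed molecules of the two sides at ωB97M-V/def2-TZVP//B3LYP-D3(BJ)/def2-SVP in the gas phase lies 26.0 kcal/mol over the calculated value.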